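`[CH3:9][OH:5].FC(F)(F)[C:4](C1OCCO1)=[O:8]`

I start with what is drawn. C4 is a ketone carbon, with O8 as its carbonyl oxygen. C4 carries a trifluoromethyl group and a dioxolane ring. That ring has five atoms, two of them oxygen. The other partner is methanol: C9 bears O5, H9 sits on C9 and H5 sits on O5.

Here is the step: `[CH3:9][OH:5].FC(F)(F)[C:4](C1OCCO1)=[O:8]>>[CH2:9]=[O:5].FC(F)(F)[C@H:4](C1OCCO1)[OH:8]`.

As drawn, from left to right, this step is an uncatalysed transfer of two hydrogens from an alcohol to a carbonyl group.

Now the bonds. H9-C4 forms and H5-O8 forms. H9-C9 breaks and O5-H5 breaks. C9-O5 rises to a double bond, and C4-O8 drops to a single bond.

What should that cost? From the structures one would expect both groups on C4 to pull electrons away and make that carbon unusually electrophilic. The forecaster reasoned that this should make the reduction of the ketone strongly favourable. The forecaster argued that the oxidation of methanol should be unfavourable, since formaldehyde would have no alkyl groups to stabilise its new carbonyl. Weighing those two, the forecaster expected the whole step to run downhill. The forecaster judged that the activated ketone should lower the barrier only somewhat, since the transfer would stay bimolecular and would have no catalyst.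

I need a number now. The level is ωB97M-V/def2-TZVP//B3LYP-D3(BJ)/def2-SVP in the gas phase and the energies are given in electronic energy, unless something else is named; a barrier is counted from the separated molecules. The calculation gives a barrier in electronic energy above the separated molecules at ωB97M-V/def2-TZVP//B3LYP-D3(BJ)/def2-SVP in the gas phase that comes to 23.6 kcal/mol. The blind forecast of 36.0 kcal/mol for the barrier in electronic energy above the separated molecules at ωB97M-V/def2-TZVP//B3LYP-D3(BJ)/def2-SVP in the gas phase was 12.4 kcal/mol too high.

I keep this zero and change the kind of energy, one step at a time. Here I get a barrier in electronic energy with zero-point energy above the separated molecules at ωB97M-V/def2-TZVP//B3LYP-D3(BJ)/def2-SVP in the gas phase that comes to 20.9 kcal/mol. Next I note a barrier in enthalpy above the separated molecules at ωB97M-V/def2-TZVP//B3LYP-D3(BJ)/def2-SVP in the gas phase that comes to 19.8 kcal/mol.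

Now free energy. The free energy of activation is the free energy of the saddle point minus the free energy of the starting point it is counted from. The harmonic treatment yields a barrier in free energy (harmonic, 1 atm) above the separated molecules at ωB97M-V/def2-TZVP//B3LYP-D3(BJ)/def2-SVP in the gas phase that comes to 33.5 kcal/mol. Treating the low modes after Grimme, I have a barrier in free energy (low modes after Grimme, 1 atm) above the separated molecules at ωB97M-V/def2-TZVP//B3LYP-D3(BJ)/def2-SVP in the gas phase that comes to 33.6 kcal/mol. The standard state is the last thing I change. The harmonic treatment now stands at a barrier in free energy (harmonic, 1 M) above the separated molecules at ωB97M-V/def2-TZVP//B3LYP-D3(BJ)/def2-SVP in the gas phase that comes to 31.6 kcal/mol. With the low modes after Grimme, I arrive at a barrier in free energy (low modes after Grimme, 1 M) above the separated molecules at ωB97M-V/def2-TZVP//B3LYP-D3(BJ)/def2-SVP in the gas phase that comes to 31.7 kcal/mol.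

So far the count began at the separated molecules. The two partners also form a complex, and that is a starting point of its own. Counting from it, I find a barrier in electronic energy above the complex of the two partners at ωB97M-V/def2-TZVP//B3LYP-D3(BJ)/def2-SVP in the gas phase that comes to 29.7 kcal/mol. For free energy, the same start gives a barrier in free energy (low modes after Grimme, 1 M) above the complex of the two partners at ωB97M-V/def2-TZVP//B3LYP-D3(BJ)/def2-SVP in the gas phase that comes to 26.9 kcal/mol.

How far apart do the two zeros lie? Counted from the complex of the two partners the barrier in electronic energy at B3LYP-D3(BJ)/def2-SVP in the gas phase is 11.1 kcal/mol higher than counted from the separated molecules. The depth of the complex is no sharp number here: in a double-zeta basis close partners borrow each other's basis functions, and that lowers both the complex and the transition state by a few kcal/mol against the separated molecules.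

Where does the step lead? I get a reaction energy in electronic energy between the minima at the two ends of the path at ωB97M-V/def2-TZVP//B3LYP-D3(BJ)/def2-SVP in the gas phase that comes to -6.0 kcal/mol. I also have a reaction energy in electronic energy between the minima at the two ends of the path at B3LYP-D3(BJ)/def2-SVP in the gas phase that comes to -5.5 kcal/mol. I find a reaction energy in electronic energy between the separate, relaxed molecules of the two sides at ωB97M-V/def2-TZVP//B3LYP-D3(BJ)/def2-SVP in the gas phase that comes to -6.5 kcal/mol. The blind forecast of -6.0 kcal/mol for the reaction energy in electronic energy between the separate, relaxed molecules of the two sides at ωB97M-V/def2-TZVP//B3LYP-D3(BJ)/def2-SVP in the gas phase was 0.5 kcal/mol too high, which counts as a hit.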